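In `CN(C)/[C:1](=[CH:6]\COC[CH:9]=[CH2:5])[CH:7]=[CH2:8]>>CN(C)[C:1]1=[CH:7][CH2:8][CH2:5][C@H:9]2COC[C@H:6]21`, the dimethylamino group sits on C1, and C1 stands between C6 and C7. C6 carries a methylene group that leads through the ether oxygen and a second methylene group to C9, which is the inner carbon of the terminal vinyl unit ending in C5. C8 is the terminal methylene carbon on the other side of C7. The tether therefore links C6 to C9, and these two carbons are the ones that become bonded. Two bonds form, C6-C9 and C8-C5. As drawn, C1-C7 rises to a double bond, while C6-C1, C7-C8 and C9-C5 each drop to a single bond. In the drawn product, a six-membered carbocycle is fused to a five-membered ring that holds the oxygen.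

As drawn, from left to right, this step is an intramolecular Diels-Alder reaction.

The transition state is cis: at the saddle point, the two rings meet at C6-C9, and the ring fusion is cis. How high does this saddle point stand above the reactant? What happens to that figure when the geometries stay fixed and the level of theory is changed? What does a continuum solvent do to it? And where does the step end?

To begin with a single convention, what follows is electronic energy at ωB97M-V/def2-TZVP on geometries from B3LYP-D3(BJ)/def2-SVP in the gas phase, with each barrier counted from the reactant at its lowest located minimum, wherever nothing else is named. For this ring closure, the calculation finds a barrier that comes to 25.6 kcal/mol above the reactant at its lowest located minimum, in electronic energy at ωB97M-V/def2-TZVP//B3LYP-D3(BJ)/def2-SVP in the gas phase.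

The same saddle point can now be viewed through the other levels. For this step, on the geometries optimised at B3LYP-D3(BJ)/def2-SVP, the saddle point's and those of the minima on both sides, the barrier in electronic energy above the reactant at its lowest located minimum in the gas phase comes to 20.3 kcal/mol at B3LYP-D3(BJ)/def2-SVP, 25.6 kcal/mol at B3LYP/6-31G(d), 19.1 kcal/mol at PBE0-D3(BJ)/def2-TZVP, 24.5 kcal/mol at ωB97X-D/def2-SVP and 25.6 kcal/mol at ωB97M-V/def2-TZVP. The geometries come from one of these levels, which makes it the reference for three comparisons. In the first comparison for this saddle point, set against B3LYP-D3(BJ)/def2-SVP, B3LYP/6-31G(d)//B3LYP-D3(BJ)/def2-SVP raises the barrier, counted from the reactant at its lowest located minimum, by 5.3 kcal/mol; both barriers are in electronic energy in the gas phase. The second comparison concerns the same structures: set against B3LYP-D3(BJ)/def2-SVP, PBE0-D3(BJ)/def2-TZVP//B3LYP-D3(BJ)/def2-SVP lowers the barrier, counted from the reactant at its lowest located minimum, by 1.2 kcal/mol; both barriers are in electronic energy in the gas phase. The third again concerns this saddle point: set against B3LYP-D3(BJ)/def2-SVP, ωB97X-D/def2-SVP//B3LYP-D3(BJ)/def2-SVP raises the barrier, counted from the reactant at its lowest located minimum, by 4.2 kcal/mol; both barriers are in electronic energy in the gas phase.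

Four continuum treatments remain, two for each of two solvents. The first pair concerns one solvent: at B3LYP-D3(BJ)/def2-SVP, in electronic energy, a conductor-like polarizable continuum model of acetonitrile in place of the gas phase moves the barrier, counted from the reactant at its lowest located minimum, by 0.4 kcal/mol: the two values count as about the same, and at B3LYP-D3(BJ)/def2-SVP, in electronic energy, the SMD (solvation model based on density) continuum model of acetonitrile in place of the gas phase moves the barrier, counted from the reactant at its lowest located minimum, by 0.9 kcal/mol: the two values count as about the same. The second pair concerns the other solvent: at B3LYP-D3(BJ)/def2-SVP, in electronic energy, a conductor-like polarizable continuum model of toluene in place of the gas phase moves the barrier, counted from the reactant at its lowest located minimum, by 0.2 kcal/mol: the two values count as about the same, and at B3LYP-D3(BJ)/def2-SVP, in electronic energy, the SMD (solvation model based on density) continuum model of toluene in place of the gas phase moves the barrier, counted from the reactant at its lowest located minimum, by 0.7 kcal/mol: the two values count as about the same.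

The path ends at the fused product `CN(C)C1=CCC[C@H]2COC[C@@H]12`. The step shows a reaction energy of -42.0 kcal/mol between the minima at the two ends of the path, in electronic energy at B3LYP-D3(BJ)/def2-SVP in the gas phase. It also shows a reaction energy of -45.4 kcal/mol between the minima at the two ends of the path, in electronic energy at ωB97M-V/def2-TZVP//B3LYP-D3(BJ)/def2-SVP in the gas phase.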